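`Fc1ccc(C[CH:8]=[O+:3][BH3-:4])cc1`

To make H4-C8 and break B4-H4 in `Fc1ccc(C[CH:8]=[O+:3][BH3-:4])cc1>>Fc1ccc(C[CH2:8][O:3][BH2:4])cc1`, what has to change at each atom, and how high is the barrier?

The step drawn here, read from left to right, is a hydride shift from boron to carbon in the Lewis adduct of a borane and a carbonyl compound.

Let us read the left side of the arrow. The reactant is a single molecule: a benzene ring with fluorine on one carbon and, para to it, a methylene group that carries the chain. That methylene carbon is bonded to C8, and C8 bears one hydrogen of its own and a double bond to O3. O3 carries a formal positive charge and is bonded in turn to B4. B4 carries a formal negative charge and bears three hydrogens, H4 among them, with O3 as its fourth neighbour. The two formal charges stand on neighbouring atoms, and the molecule as a whole is neutral.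

Now the changes. H4 is the one atom that changes partner: B4-H4 breaks and H4-C8 forms, at the carbon end of the C8-O3 double bond. C8-O3 drops to a single bond. B4-O3 is drawn as a single bond on both sides of the arrow. The other two hydrogens stay on B4, and the methylene group, the ring and the fluorine are drawn unchanged.

In the product, O3 and B4 are formally neutral. C8 is now a second methylene carbon, with the former H4 as one of its two hydrogens, and O3 links it to B4, which bears two hydrogens.

Counted from the reactant at its lowest located minimum; in this class one molecule passes through the saddle point; all at B3LYP-D3(BJ)/def2-SVP in the gas phase, the geometries and harmonic frequencies too. Added here is the change in zero-point energy, the energy that a molecule's vibrations keep even at absolute zero. 15.5 kcal/mol in electronic energy, 14.3 kcal/mol with zero-point energy: a correction of -1.2 kcal/mol. In the 177 reactions counted for this class the median correction is -0.9 kcal/mol, four in five from -1.2 kcal/mol to -0.7 kcal/mol. For a further reaction of the class: its electronic barrier less 0.9 kcal/mol, margin 0.3 kcal/mol: enough in at least four of five counted reactions. For this reaction the median correction gives 14.6 kcal/mol, the computed barrier 14.3 kcal/mol: a gap of 0.3 kcal/mol, inside the margin.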